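In `CC[C:3](C)=[N+:6]=[N-:1]` the carbon C3 carries an ethyl and a methyl group and is joined to N6, which in turn is joined to the terminal N1; as drawn, N6 bears the positive and N1 the negative formal charge. In `COC(=O)[CH:4]=[CH2:2]` the carbon C4 carries the methyl ester group, and C2 is an unsubstituted methylene end.

Which bonds must change to reach `CC[C@@:3]1(C)[N:6]=[N:1][CH2:2][C@@H:4]1C(=O)OC`? C3-C4 forms and N1-C2 forms, so a ring closes. C3-N6 drops to a single bond, and C4-C2 drops to a single bond as well. In the product the ester-bearing C4 stands next to the carbon C3 with its two alkyl groups, and the methylene C2 is bonded to nitrogen.

What does the saddle point look like? There the reacting atoms form a ring of five atoms, and the ester carbonyl group is s-cis to the reacting C4-C2 double bond. The geometry of this saddle point, and those of the minima on both sides, were optimised at B3LYP-D3(BJ)/def2-SVP in the gas phase; every other level named below is a single point on those geometries.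

How high is the barrier, and how does the number differ once another level is applied to the same structures? A convention is needed for that: energies are given in electronic energy at B3LYP-D3(BJ)/def2-SVP in the gas phase, unless something else is named, and a barrier is counted from the separated molecules.

What happens when the dispersion term is left off and the basis set is kept? Set against B3LYP-D3(BJ)/def2-SVP, B3LYP/def2-SVP//B3LYP-D3(BJ)/def2-SVP raises the barrier, counted from the separated molecules, by 9.5 kcal/mol, both in electronic energy in the gas phase.

And with the other basis set of that kind, again with the plain form? Set against B3LYP-D3(BJ)/def2-SVP, B3LYP/6-31G(d)//B3LYP-D3(BJ)/def2-SVP raises the barrier, counted from the separated molecules, by 8.5 kcal/mol, both in electronic energy in the gas phase.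

What does the triple-zeta basis set do when the geometry's own method is kept? Set against B3LYP-D3(BJ)/def2-SVP, B3LYP-D3(BJ)/def2-TZVP//B3LYP-D3(BJ)/def2-SVP raises the barrier, counted from the separated molecules, by 3.2 kcal/mol, both in electronic energy in the gas phase.

Two further levels remain. Set against B3LYP-D3(BJ)/def2-SVP, M06-2X/def2-TZVP//B3LYP-D3(BJ)/def2-SVP raises the barrier, counted from the separated molecules, by 4.8 kcal/mol, both in electronic energy in the gas phase. Set against B3LYP-D3(BJ)/def2-SVP, PBE0-D3(BJ)/def2-SVP//B3LYP-D3(BJ)/def2-SVP moves the barrier, counted from the separated molecules, by 0.7 kcal/mol, which counts as about the same, both in electronic energy in the gas phase.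

Now the barriers themselves, in the same order. The geometry's own level has a barrier in electronic energy above the separated molecules at B3LYP-D3(BJ)/def2-SVP in the gas phase that comes to 2.3 kcal/mol. Next stands a barrier in electronic energy above the separated molecules at B3LYP/def2-SVP//B3LYP-D3(BJ)/def2-SVP in the gas phase that comes to 11.8 kcal/mol. Then comes a barrier in electronic energy above the separated molecules at B3LYP/6-31G(d)//B3LYP-D3(BJ)/def2-SVP in the gas phase that comes to 10.8 kcal/mol. The calculation with the triple-zeta basis set gives a barrier in electronic energy above the separated molecules at B3LYP-D3(BJ)/def2-TZVP//B3LYP-D3(BJ)/def2-SVP in the gas phase that comes to 5.5 kcal/mol. The fifth entry is a barrier in electronic energy above the separated molecules at M06-2X/def2-TZVP//B3LYP-D3(BJ)/def2-SVP in the gas phase that comes to 7.1 kcal/mol. The series closes with a barrier in electronic energy above the separated molecules at PBE0-D3(BJ)/def2-SVP//B3LYP-D3(BJ)/def2-SVP in the gas phase that comes to 1.6 kcal/mol.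

What does ring closure release, level by level? For the geometry's own level the computed value is a reaction energy in electronic energy between the separate, relaxed molecules of the two sides at B3LYP-D3(BJ)/def2-SVP in the gas phase that comes to -36.8 kcal/mol. After it stands a reaction energy in electronic energy between the separate, relaxed molecules of the two sides at B3LYP/def2-SVP//B3LYP-D3(BJ)/def2-SVP in the gas phase that comes to -27.7 kcal/mol. Then there is a reaction energy in electronic energy between the separate, relaxed molecules of the two sides at B3LYP/6-31G(d)//B3LYP-D3(BJ)/def2-SVP in the gas phase that comes to -30.3 kcal/mol. The next single point yields a reaction energy in electronic energy between the separate, relaxed molecules of the two sides at B3LYP-D3(BJ)/def2-TZVP//B3LYP-D3(BJ)/def2-SVP in the gas phase that comes to -31.7 kcal/mol. Then follows a reaction energy in electronic energy between the separate, relaxed molecules of the two sides at M06-2X/def2-TZVP//B3LYP-D3(BJ)/def2-SVP in the gas phase that comes to -38.9 kcal/mol. The remaining entry is a reaction energy in electronic energy between the separate, relaxed molecules of the two sides at PBE0-D3(BJ)/def2-SVP//B3LYP-D3(BJ)/def2-SVP in the gas phase that comes to -45.0 kcal/mol.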